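I start with the drawing, as I would with any proposed step: `C[C:7](O)([C:2]#N)[CH2:5][OH:4]>>C[C:7](O)([OH:4])[CH2:5][C:2]#N`. C7 carries a methyl group, a hydroxyl group and a cyano group whose carbon is C2, and next to it sits the methylene carbon C5 with its hydroxyl oxygen O4. On the right-hand side C7 carries O4 in place of the cyano group, which now hangs on C5. C5-C2 forms and C7-O4 forms, while C7-C2 breaks and C5-O4 breaks. The cyano group and O4 swap places between C7 and C5.

What would a chemist make of that from the structures alone? The forecaster reasoned that the neutral molecule would have no charge to spread out and no acid or base to help, and it expected the swap to be expensive. The forecaster reasoned that the cyano group would bridge well through its pi system. It expected C5-C2 to begin forming ahead of the oxygen transfer. It reasoned that O4 would stay on C5 because an early break would leave an unstabilized primary carbon. It expected the methyl group and the second hydroxyl group on C7 to tolerate some positive character there. It judged the product to be roughly as stable as the starting material, and it expected a transition state near the middle of the path. The forecaster concluded that the cyano transfer would lead and the oxygen transfer would follow in two stages through a single transition state.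

Now to the path itself. The level is B3LYP-D3(BJ)/def2-SVP in the gas phase and the energies are given in electronic energy, unless something else is named; a barrier is counted from the minimum at the reactant end of the path. Bond orders are Wiberg bond orders in the IAO basis. The bond to look at is C7-C2, the one joining the cyano group to C7. 24% into the stretch of the path in which the bonds change, the electronic energy at B3LYP-D3(BJ)/def2-SVP in the gas phase stands at 57.1 kcal/mol above the minimum at the reactant end of the path; C5-C2 is 2.56 Å long (bond order 0.02), C7-O4 is 2.27 Å long (0.07), C7-C2 is 2.16 Å long (0.48), C5-O4 is 1.41 Å long (0.94).

Where does the transition state lie? The transition state comes at 59% of the stretch of the path in which the bonds change. The blind forecast that the transition state would be central holds: judged by how far the bond changes have come at the transition state, 50% on average (under 40% early, over 60% late), the transition state is central; the per cent of the stretch says where it lies on the way, which is another measure.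

How high does it stand? One answer is a barrier in electronic energy above the minimum at the reactant end of the path at ωB97M-V/def2-TZVP//B3LYP-D3(BJ)/def2-SVP in the gas phase that comes to 81.5 kcal/mol. The path's own answer is a barrier in electronic energy above the minimum at the reactant end of the path at B3LYP-D3(BJ)/def2-SVP in the gas phase that comes to 83.4 kcal/mol. The blind forecast of 58.0 kcal/mol for the barrier in electronic energy above the minimum at the reactant end of the path at B3LYP-D3(BJ)/def2-SVP in the gas phase came out 25.4 kcal/mol too low.

Do the bonds change together or one after the other? Along the path C7-O4 lags behind C7-C2, and along the path C7-C2 changes before C5-O4. On the sequence of the two new bonds, the blind forecast that C5-C2 would change before C7-O4 along the path stays open: the calculation does not settle it. The forecast that the path would run in two stages does not hold: the path runs in one stage.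

The atoms to look at next are O4 and C2, each between its old carbon and its new one. 75% into the stretch of the path in which the bonds change, the electronic energy at B3LYP-D3(BJ)/def2-SVP in the gas phase stands at 70.1 kcal/mol above the minimum at the reactant end of the path; C5-C2 is 2.06 Å long (bond order 0.60), C7-O4 is 1.76 Å long (0.61), C7-C2 is 2.57 Å long (0.02), C5-O4 is 1.91 Å long (0.26). At 75% of that stretch the path is not yet at its end: the energy there lies 82.0 kcal/mol above the minimum at the product end of the path. The step as a whole has a reaction energy of -11.9 kcal/mol in electronic energy between the minima at the two ends of the path at B3LYP-D3(BJ)/def2-SVP in the gas phase. At this level the product is more stable, relative to the starting material, than the forecaster had guessed.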